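Start with what sits next to the reacting atoms in `O=c1o[cH:9][cH:6][cH:3][cH:8]1.C/[CH:5]=[CH:1]\CO>>C[C@H:5]1[C@@H:8]2C(=O)O[C@@H:9]([CH:6]=[CH:3]2)[C@H:1]1CO`. In the six-membered ring, C9 carries the ring oxygen and C8 is bonded to the carbonyl carbon, with C3 and C6 lying between them. On the alkene, C5 bears a methyl group and C1 a hydroxymethyl group, and the two groups stand cis. The step drawn here, read from left to right, is a Diels-Alder reaction of a 2-pyrone with an alkene. Two bonds form, C8-C5 and C9-C1. C5-C1, C3-C8 and C6-C9 drop to single bonds and C3-C6 rises to a double bond, and the product is a bridged bicycle that keeps the ring ester.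

From these structures one would expect the ring to charge a price for taking part, since reacting should cost it the delocalization energy of its conjugated lactone. The forecaster reasoned that the alkene was unactivated, with only weakly donating groups on C5 and C1. It thought the cis pair of groups would raise the barrier further. Two new sigma bonds in place of two pi bonds should release energy. The forecaster reasoned that lost ring conjugation, the new bridged lactone and eclipsing of the cis groups would pay part of that gain back.

Now for the calculation: what follows is electronic energy at ωB97M-V/def2-TZVP on geometries from B3LYP-D3(BJ)/def2-SVP in the gas phase wherever nothing else is named, with each barrier counted from the separated molecules. The calculation finds a barrier in electronic energy above the separated molecules at ωB97M-V/def2-TZVP//B3LYP-D3(BJ)/def2-SVP in the gas phase that comes to 17.9 kcal/mol. The blind forecast of 30.0 kcal/mol for the barrier in electronic energy above the separated molecules at ωB97M-V/def2-TZVP//B3LYP-D3(BJ)/def2-SVP in the gas phase came out 12.1 kcal/mol too high.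

Zero-point energy is the vibrational energy that a molecule keeps even at absolute zero. Counting that term, the saddle point stands at a barrier in electronic energy with zero-point energy above the separated molecules at ωB97M-V/def2-TZVP//B3LYP-D3(BJ)/def2-SVP in the gas phase that comes to 19.4 kcal/mol. Going from electronic energy to electronic energy with zero-point energy at B3LYP-D3(BJ)/def2-SVP in the gas phase raises the barrier, counted from the separated molecules, by 1.5 kcal/mol. Enthalpy comes next, with a barrier in enthalpy above the separated molecules at ωB97M-V/def2-TZVP//B3LYP-D3(BJ)/def2-SVP in the gas phase that comes to 18.5 kcal/mol. Going from electronic energy to enthalpy at B3LYP-D3(BJ)/def2-SVP in the gas phase moves the barrier, counted from the separated molecules, by 0.6 kcal/mol, which counts as about the same. The step to free energy brings a barrier in free energy (harmonic, 1 atm) above the separated molecules at ωB97M-V/def2-TZVP//B3LYP-D3(BJ)/def2-SVP in the gas phase that comes to 33.2 kcal/mol. Going from electronic energy to free energy (harmonic, 1 atm) at B3LYP-D3(BJ)/def2-SVP in the gas phase raises the barrier, counted from the separated molecules, by 15.3 kcal/mol. With the low modes treated separately, the figure is a barrier in free energy (low modes after Grimme, 1 atm) above the separated molecules at ωB97M-V/def2-TZVP//B3LYP-D3(BJ)/def2-SVP in the gas phase that comes to 33.3 kcal/mol. A change of standard state alone gives a barrier in free energy (harmonic, 1 M) above the separated molecules at ωB97M-V/def2-TZVP//B3LYP-D3(BJ)/def2-SVP in the gas phase that comes to 31.3 kcal/mol. Both changes at once leave a barrier in free energy (low modes after Grimme, 1 M) above the separated molecules at ωB97M-V/def2-TZVP//B3LYP-D3(BJ)/def2-SVP in the gas phase that comes to 31.4 kcal/mol.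

With the geometries held and the method swapped, the barrier in electronic energy above the separated molecules in the gas phase, always with the saddle point and the minima on both sides as optimised at B3LYP-D3(BJ)/def2-SVP, comes to 14.5 kcal/mol at B3LYP-D3(BJ)/def2-SVP, 18.1 kcal/mol at B3LYP-D3(BJ)/def2-TZVP, 14.4 kcal/mol at M06-2X/6-31G(d), 17.5 kcal/mol at M06-2X/def2-TZVP and 17.9 kcal/mol at ωB97M-V/def2-TZVP. Each of these methods can also be set against the one that made the geometries. To begin with, going from B3LYP-D3(BJ)/def2-SVP to B3LYP-D3(BJ)/def2-TZVP//B3LYP-D3(BJ)/def2-SVP, in electronic energy in the gas phase, raises the barrier, counted from the separated molecules, by 3.6 kcal/mol. Then, going from B3LYP-D3(BJ)/def2-SVP to M06-2X/6-31G(d)//B3LYP-D3(BJ)/def2-SVP, in electronic energy in the gas phase, moves the barrier, counted from the separated molecules, by 0.1 kcal/mol, which counts as about the same. Finally, going from B3LYP-D3(BJ)/def2-SVP to M06-2X/def2-TZVP//B3LYP-D3(BJ)/def2-SVP, in electronic energy in the gas phase, raises the barrier, counted from the separated molecules, by 3.0 kcal/mol.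

That leaves the place where the step leads. The path shows a -16.8 kcal/mol reaction energy in electronic energy between the minima at the two ends of the path at B3LYP-D3(BJ)/def2-SVP in the gas phase. The same path carries a -24.2 kcal/mol reaction energy in electronic energy between the minima at the two ends of the path at ωB97M-V/def2-TZVP//B3LYP-D3(BJ)/def2-SVP in the gas phase. The full step has a -31.6 kcal/mol reaction energy in electronic energy between the separate, relaxed molecules of the two sides at ωB97M-V/def2-TZVP//B3LYP-D3(BJ)/def2-SVP in the gas phase. The blind forecast of -18.0 kcal/mol for the reaction energy in electronic energy between the separate, relaxed molecules of the two sides at ωB97M-V/def2-TZVP//B3LYP-D3(BJ)/def2-SVP in the gas phase came out 13.6 kcal/mol too high.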